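Begin at the reactant end of the path, before any bond has started to change. Here is the whole step as drawn: `Cl/[C:8](=[CH:1]/[CH:9]=[CH2:7])[CH:4]=[CH2:5]>>Cl[C:8]1=[CH:4][CH2:5][CH2:7][CH:9]=[CH:1]1`. The step drawn here, read from left to right, is a 6 pi electrocyclic ring closure.

What do you have on the left? The reactant `[CH2:7]=[CH:9]/[CH:1]=[C:8](/Cl)[CH:4]=[CH2:5]` is an open chain of six carbons, and you can walk along it atom by atom: C5, C4, C8, C1, C9, C7. Three double bonds alternate with two single bonds along that walk. C5 is joined to C4 by a double bond, C8 to C1 by a double bond, and C9 to C7 by a double bond, while C4 to C8 and C1 to C9 are the single links between them.

And on the right? The product `Cl[C:8]1=[CH:4][CH2:5][CH2:7][CH:9]=[CH:1]1` is a six-membered ring with two double bonds, and its two methylene carbons, C5 and C7, stand side by side. All six carbons of the chain are in that ring, and no atom has left.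

Which bonds change? Look at the two ends of the chain, because that is where the ring closes. C7-C5 forms, and it is the one new bond of the step. Nothing breaks. Every other change is a change of bond order around the ring. C4-C5 drops to a single bond. C1-C8 drops to a single bond. C7-C9 drops to a single bond. C8-C4 rises to a double bond. C9-C1 rises to a double bond. Count them and you have six bonds in all, one for each side of the ring.

What does this step carry at its reacting atoms? One chlorine, and it stands on C8, an inner carbon of the chain. Its neighbours along the chain are C4 and C1. C8 lies two bonds from C5 and three bonds from C7, so the chain is unsymmetrical. The two carbons that meet bear hydrogens alone, two on each of C5 and C7. C1, C4 and C9 bear one hydrogen each. The chlorine is on C8 at both ends of the step: in the product, C8 is a ring carbon of the double bond to C4.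

At B3LYP-D3(BJ)/def2-SVP in the gas phase: electronic energies, counted from the minimum at the reactant end of the path; a bond's progress is the share made of its change in Wiberg bond order between the path's two ends. The step has a barrier of 19.4 kcal/mol and a reaction energy of -25.6 kcal/mol. The saddle point has C7-C5 at 2.27 Å (bond order 0.42). There the forming bond has come 41% of its way; in its class, 174 steps computed alike, the median is 40% and eight of ten lie between 37% and 41%: this step lies at the upper edge of that span, within a point of its end. Cut in two at their median reaction energy, -22.7 kcal/mol, these steps part so: the more downhill half has its saddle points at a median of 41%, the other half at 39%: 2 points apart, the more downhill half the further along, but step by step the tie is weak (a correlation of -0.45 between reaction energy and progress; short of -0.50): in this class the two halves do not part clearly; this step is of the more downhill half. Beside two other classes computed alike, from the most downhill on, each with its median reaction energy and the median of how far the bonds have come at its saddle points: 223 steps of the kind a 1,3-dipolar cycloaddition of a nitrone to an alkyne: -43.3 kcal/mol, 31%; this step's own class, 174 steps: -22.7 kcal/mol, 40%; 90 steps of the kind a retro-Diels-Alder loss of an alkyne from a 7-oxanorbornadiene to a furan: +11.2 kcal/mol, 60%. Within 3 points of the median of this step's class: there lie eight of ten or more of its steps, and so much a next step of the class has to allow for.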